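The ring in which the bonds change holds five atoms at the saddle point of `C[C:6](C)=[N+:1]=[N-:3].Clc1cccc(C[C:5]#[CH:7])c1>>C[C:6]1(C)[N:1]=[N:3][C:5](Cc2cccc(Cl)c2)=[CH:7]1`: C6, N1, N3, C5 and C7. As drawn, from left to right, this step is a 1,3-dipolar cycloaddition of a diazo compound to an alkyne.

The left-hand partner `C[C:6](C)=[N+:1]=[N-:3]` carries two methyl groups on C6, and its chain of C6, N1 and N3 has the positive formal charge on N1 and the negative formal charge on N3. The other partner `[CH:7]#[C:5]Cc1cccc(Cl)c1` is an alkyne: C7 bears hydrogen, and C5 bears a methylene group that leads to a benzene ring with chlorine in the meta position. Reading across to `C[C:6]1(C)[CH:7]=[C:5](Cc2cccc(Cl)c2)[N:3]=[N:1]1`, two new bonds close the ring, C6-C7 and N3-C5. C6-N1 drops to a single bond. C7-C5 is drawn triple on the left and double on the right. C6 carries both methyl groups on the right as well.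

The saddle point and the minima on both sides were optimised at B3LYP-D3(BJ)/def2-SVP, and each other level discussed here is a single point on those structures. How high is the barrier at each level, and how far apart do the levels place it? What does each level make of the energy between the two sides? What follows is electronic energy at B3LYP-D3(BJ)/def2-SVP in the gas phase, with each barrier counted from the separated molecules, wherever nothing else is named.

Consider the shifts from the level of the optimisation. With the same functional on another basis set, in electronic energy in the gas phase, the change from B3LYP-D3(BJ)/def2-SVP to B3LYP-D3(BJ)/6-31G(d)//B3LYP-D3(BJ)/def2-SVP lowers the barrier, counted from the separated molecules, by 1.3 kcal/mol. Keeping that basis set and taking another functional, in electronic energy in the gas phase, the change from B3LYP-D3(BJ)/def2-SVP to M06-2X/6-31G(d)//B3LYP-D3(BJ)/def2-SVP raises the barrier, counted from the separated molecules, by 2.0 kcal/mol. With a further functional and a further basis set, in electronic energy in the gas phase, the change from B3LYP-D3(BJ)/def2-SVP to PBE0-D3(BJ)/def2-TZVP//B3LYP-D3(BJ)/def2-SVP raises the barrier, counted from the separated molecules, by 1.3 kcal/mol. Two levels remain, and they share one functional. On the basis set of the optimisation, in electronic energy in the gas phase, the change from B3LYP-D3(BJ)/def2-SVP to ωB97X-D/def2-SVP//B3LYP-D3(BJ)/def2-SVP raises the barrier, counted from the separated molecules, by 3.3 kcal/mol. For its partner, which differs in basis set alone, in electronic energy in the gas phase, the change from B3LYP-D3(BJ)/def2-SVP to ωB97X-D/def2-TZVP//B3LYP-D3(BJ)/def2-SVP raises the barrier, counted from the separated molecules, by 5.7 kcal/mol.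

The barriers themselves come next, in the same order of levels. One set of structures, the saddle point and the minima on both sides as optimised at B3LYP-D3(BJ)/def2-SVP, gives a barrier in electronic energy above the separated molecules in the gas phase of 8.4 kcal/mol at B3LYP-D3(BJ)/def2-SVP, 7.1 kcal/mol at B3LYP-D3(BJ)/6-31G(d), 10.4 kcal/mol at M06-2X/6-31G(d), 9.7 kcal/mol at PBE0-D3(BJ)/def2-TZVP, 11.7 kcal/mol at ωB97X-D/def2-SVP and 14.1 kcal/mol at ωB97X-D/def2-TZVP.

Now the energy between the two sides, again level by level. For the level of the optimisation the calculation has a reaction energy that comes to -57.6 kcal/mol in electronic energy between the separate, relaxed molecules of the two sides at B3LYP-D3(BJ)/def2-SVP in the gas phase, and for its partner with the same functional it has a reaction energy that comes to -61.4 kcal/mol in electronic energy between the separate, relaxed molecules of the two sides at B3LYP-D3(BJ)/6-31G(d)//B3LYP-D3(BJ)/def2-SVP in the gas phase. The next two levels in the order give a reaction energy that comes to -63.4 kcal/mol in electronic energy between the separate, relaxed molecules of the two sides at M06-2X/6-31G(d)//B3LYP-D3(BJ)/def2-SVP in the gas phase and a reaction energy that comes to -63.2 kcal/mol in electronic energy between the separate, relaxed molecules of the two sides at PBE0-D3(BJ)/def2-TZVP//B3LYP-D3(BJ)/def2-SVP in the gas phase. The two levels that share a functional close the series with a reaction energy that comes to -63.8 kcal/mol in electronic energy between the separate, relaxed molecules of the two sides at ωB97X-D/def2-SVP//B3LYP-D3(BJ)/def2-SVP in the gas phase and a reaction energy that comes to -59.7 kcal/mol in electronic energy between the separate, relaxed molecules of the two sides at ωB97X-D/def2-TZVP//B3LYP-D3(BJ)/def2-SVP in the gas phase.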